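In `Fc1ccccc1[C:6]#[N+:3][S-:9].CC(=O)[C:4]#[CH:7]>>CC(=O)[c:4]1[c:6](-c2ccccc2F)[n:3][s:9][cH:7]1` two bonds have to be made, C6-C4 and S9-C7, and no bond has to break. The step drawn here, read from left to right, is a 1,3-dipolar cycloaddition of a nitrile sulfide to an alkyne. The molecule on the left, `Fc1ccccc1[C:6]#[N+:3][S-:9]`, is the nitrile sulfide, a chain of three atoms in which C6 and N3 share a triple bond and N3 and S9 a single bond. N3 carries a formal positive charge and S9 a formal negative charge. C6 bears a benzene ring with a fluorine atom ortho to the point of attachment, an ortho-fluorophenyl group. Its partner, `[CH:7]#[C:4]C(C)=O`, is a terminal alkyne with the triple bond C4-C7. The end atom C7 carries one hydrogen, and C4 carries an acetyl group, a carbonyl carbon with a methyl group on it. On the right stands `CC(=O)[c:4]1[cH:7][s:9][n:3][c:6]1-c1ccccc1F`, an isothiazole, which is a neutral five-membered ring with sulfur and nitrogen as neighbours. Its ring runs from S9 to N3, on to C6, C4 and C7, and back to S9. The new bond C6-C4 joins the carbon with the aryl group to the carbon with the acetyl group, and these two substituents stand on adjacent ring atoms. The new bond S9-C7 joins the sulfur to the carbon with the hydrogen. On the product side, C6-N3 and C4-C7 are drawn as bonds inside the ring in place of triple bonds, and the formal charges on N3 and S9 are gone. By reaction energy is meant the difference between the separate, relaxed molecules of the two sides; the energies are electronic, in the gas phase; the geometries come from B3LYP-D3(BJ)/def2-SVP and stay the same at both levels. This step's reaction energy is -82.8 kcal/mol at M06-2X/def2-TZVP and -89.5 kcal/mol at ωB97M-V/def2-TZVP: the reaction energy shifts by -6.7 kcal/mol. In this class, with 396 steps counted, the median shift is -6.8 kcal/mol and eight of ten fall between -7.8 kcal/mol and -5.9 kcal/mol; among those counted, this step lies inside that span. On a further step of the class, take 6.8 kcal/mol off its reaction energy at M06-2X/def2-TZVP to estimate the one at ωB97M-V/def2-TZVP, allowing 1.0 kcal/mol (how far that span reaches from its median); that margin is on the change of level alone. Worked on this step, -82.8 kcal/mol less 6.8 kcal/mol makes -89.6 kcal/mol, where ωB97M-V/def2-TZVP gives -89.5 kcal/mol, a gap of 0.1 kcal/mol, inside the margin.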